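I start with the bonds that have to be made and broken in `C[C:9](/[CH:7]=[C:8](/c1ccc(Cl)cc1)[CH:1]=[CH2:3])=[C:4]=O>>C[C:9]1=[CH:7][C:8](c2ccc(Cl)cc2)=[CH:1][CH2:3][C:4]1=O`. C4-C3 forms, and that is the one new bond. No bond breaks as drawn. I take that as settled and read the chain atom by atom.

C4 carries the oxygen and is doubly bonded to C9. C9 carries the methyl group and a single bond to C7. C7 is doubly bonded to C8. C8 carries the chlorophenyl group and a single bond to C1. C1 is doubly bonded to C3, and C3 is a methylene end. The two ends of this chain are C4 and C3, so joining them closes a ring.

The drawn product has a six-membered ring. That ring contains C4, C9, C7, C8, C1 and C3. The methyl group stays on C9 and the chlorophenyl group stays on C8. Now the drawn double bonds. C9-C7 rises to a double bond. C8-C1 rises to a double bond. C4-C9 drops to a single bond. C7-C8 drops to a single bond. C1-C3 drops to a single bond. In the product, C4 is the ketone carbon.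

As drawn, from left to right, this step is a six-electron ring closure of a dienylketene to a cyclohexa-2,4-dienone.

I fix the meaning of my bond numbers next: bond orders are Wiberg bond orders in the IAO basis and charges are IAO charges. Along the path the bonds change in one stage. I fix the energy convention too: what follows is electronic energy at B3LYP-D3(BJ)/def2-SVP in the gas phase wherever nothing else is named, with each barrier counted from the minimum at the reactant end of the path.

Now I walk the path from the reactant end, and I watch the atoms C4 and C3. 1% into the stretch of the path in which the bonds change, the electronic energy at B3LYP-D3(BJ)/def2-SVP in the gas phase stands at 2.9 kcal/mol above the minimum at the reactant end of the path; C4-C3 is 2.61 Å long (bond order 0.07).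

How high is the barrier to this ring closure? The calculation gives a barrier of 6.4 kcal/mol in electronic energy above the minimum at the reactant end of the path at B3LYP-D3(BJ)/def2-SVP in the gas phase. Beside it stands a barrier of 10.0 kcal/mol in electronic energy above the minimum at the reactant end of the path at ωB97M-V/def2-TZVP//B3LYP-D3(BJ)/def2-SVP in the gas phase.

Where does the transition state lie? The transition state comes at 38% of the stretch of the path in which the bonds change.

How far has the bond change come there? Judged by how far the bond change has come at the transition state, 25% (under 40% early, over 60% late), the transition state is early; the per cent of the stretch says where it lies on the way, which is another measure.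

What separates C4 and C3 at that point? 38% into the stretch of the path in which the bonds change, the electronic energy at B3LYP-D3(BJ)/def2-SVP in the gas phase stands at 6.4 kcal/mol above the minimum at the reactant end of the path; C4-C3 is 2.23 Å long (bond order 0.26).

The point at 38% of that stretch is not the path's end: its energy stands 39.5 kcal/mol above the minimum at the product end of the path. For the whole step I get a -33.1 kcal/mol reaction energy in electronic energy between the minima at the two ends of the path at B3LYP-D3(BJ)/def2-SVP in the gas phase.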